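Reacting atoms and what sits on them, as drawn: `[N-:7]=[N+:8]=[O:2].Clc1cccc(C[C:5]#[CH:1])c1>>Clc1cccc(C[c:5]2[n:7][n:8][o:2][cH:1]2)c1`.

As drawn, from left to right, this step is a 1,3-dipolar cycloaddition of nitrous oxide to an alkyne.

On the alkyne, C1 carries one hydrogen, and C5 carries a methylene group joined to a benzene ring, with a chlorine meta to that methylene. The other molecule is a chain of three atoms: N7 at one end with a formal negative charge, N8 in the middle with a formal positive charge, and O2 at the other end, uncharged and with no further substituent. Two bonds form: O2-C1 joins the oxygen end to the alkyne carbon with the hydrogen, and N7-C5 joins the nitrogen end to the alkyne carbon with the methylene group. O2-N8, drawn double in the reactant, drops to a single bond in the product. C1-C5 is a triple bond in the alkyne and N8-N7 is drawn double in the reactant; in the product both are bonds of a five-membered ring, whose atoms run C1, C5, N7, N8, O2. The product carries no formal charges.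

Every barrier here is an electronic energy at B3LYP-D3(BJ)/def2-SVP; every barrier is taken from the separated molecules; the structures are the gas-phase ones throughout, and a solvent model is laid on them in single-point calculations. This step has a barrier of 23.6 kcal/mol in the gas phase and one of 25.1 kcal/mol in a conductor-like polarizable continuum model of acetonitrile; that makes a shift of +1.5 kcal/mol. With 99 steps of this class counted, the shifts centre on a median of +1.7 kcal/mol, with eight of ten inside +1.3 kcal/mol to +2.3 kcal/mol; this step is one of the counted; it lies within that span. For a further step that belongs to this class, the estimate of the barrier in the conductor-like model of acetonitrile is the value in the gas phase plus 1.7 kcal/mol; that estimate has a margin of 0.6 kcal/mol, the span's greatest distance from the median; no error of a continuum model is in that margin, only the spread of the shift. On the present step 23.6 kcal/mol plus 1.7 kcal/mol comes out at 25.3 kcal/mol; the calculation in the conductor-like model of acetonitrile gives 25.1 kcal/mol, and that leaves 0.2 kcal/mol, inside the margin; without the 1.7 kcal/mol of the rule the gap is 1.5 kcal/mol.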